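I start with the drawing. The reaction is `CO[c:3]1o[cH:5][cH:8][cH:7]1.C/[N:1]=[CH:9]/C1OCCO1>>CO[C@:3]12O[C@H:5]([CH:8]=[CH:7]1)[N:1](C)[C@H:9]2C1OCCO1`. The furan `CO[c:3]1[cH:7][cH:8][cH:5]o1` has a methoxy group on C3. C3 and C5 both sit next to the ring oxygen. The imine `C/[N:1]=[CH:9]/C1OCCO1` has a methyl group on N1 and a 1,3-dioxolan-2-yl group on C9. The second member uses the imine `C/[N:1]=[CH:9]/C1CC1`, with a cyclopropyl group on C9. Nothing else differs. Now I mark the bonds. C3-C9 forms. C5-N1 forms. C9-N1 drops to a single bond. C7-C8 rises to a double bond. The varied group stands directly on C9, an atom that gains a bond.

What should each group do to C9? The forecaster reasoned that the ring oxygens of the 1,3-dioxolan-2-yl group would withdraw electrons inductively and make C9 a better electrophile. The forecaster expected the cyclopropyl group to act as a weak donor and leave C9 less electrophilic. It concluded that the 1,3-dioxolan-2-yl member would have the lower barrier and guessed a size for the gap.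

Unless something else is named, barriers are counted from the separated molecules and given in electronic energy, in the gas phase, at ωB97M-V/def2-TZVP//B3LYP-D3(BJ)/def2-SVP. The blind forecast that the 1,3-dioxolan-2-yl member would have the lower barrier holds: the barrier in electronic energy above the separated molecules at ωB97M-V/def2-TZVP//B3LYP-D3(BJ)/def2-SVP in the gas phase for the 1,3-dioxolan-2-yl member, 26.8 kcal/mol, is lower than that for the cyclopropyl member, 31.4 kcal/mol. As for the size of the gap, the blind forecast of 2.0 kcal/mol for the gap by which the 1,3-dioxolan-2-yl member would lie below the other, both barriers taken in electronic energy above the separated molecules at ωB97M-V/def2-TZVP//B3LYP-D3(BJ)/def2-SVP in the gas phase, came out 2.6 kcal/mol too small. I write the effect of the change down once more, from one member to the other: the barrier in electronic energy above the separated molecules at ωB97M-V/def2-TZVP//B3LYP-D3(BJ)/def2-SVP in the gas phase of the 1,3-dioxolan-2-yl member lies 4.6 kcal/mol below that of the cyclopropyl member.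

Now I look at each transition state. By bond order is meant the Wiberg bond order in the IAO basis, by charge the IAO charge, at B3LYP-D3(BJ)/def2-SVP. I take the bonds one at a time. The changed group stands on C9. The next bond to ask about is C3-C9. C3-C9 at the transition state of the cyclopropyl member, 2.14 Å, is longer than that bond at the transition state of the 1,3-dioxolan-2-yl member, 2.08 Å. The other new bond is C5-N1. C5-N1 at the transition state of the cyclopropyl member, 1.90 Å, is shorter than that bond at the transition state of the 1,3-dioxolan-2-yl member, 1.98 Å. How evenly do the two bonds change in the 1,3-dioxolan-2-yl member? C5-N1 and C3-C9 are about equally far along at the transition state of the 1,3-dioxolan-2-yl member. And the place of the saddle point on the path? The transition state is central in both members.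

Next I want the charges on the two imine atoms. The charge on C9 at the transition state of the cyclopropyl member, -0.04 e, is more positive than that at the transition state of the 1,3-dioxolan-2-yl member, -0.08 e. The charge on N1 at the transition state of the cyclopropyl member, -0.28 e, is more positive than that at the transition state of the 1,3-dioxolan-2-yl member, -0.31 e. Then I turn to the two furan atoms. The two members are about the same in the charge on C3 and the charge on C5, all at the transition state.

Where does the step end? The reaction energy in electronic energy between the separate, relaxed molecules of the two sides at ωB97M-V/def2-TZVP//B3LYP-D3(BJ)/def2-SVP in the gas phase for the 1,3-dioxolan-2-yl member, -7.9 kcal/mol, is lower than that for the cyclopropyl member, -5.2 kcal/mol. One more pair of barriers remains. The barrier in electronic energy above the separated molecules at B3LYP-D3(BJ)/def2-SVP in the gas phase for the cyclopropyl member, 27.7 kcal/mol, is higher than that for the 1,3-dioxolan-2-yl member, 21.4 kcal/mol.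

Does the C3-C9 distance at the transition state go along with the barrier in this pair?

In this pair the lower barrier in electronic energy above the separated molecules at ωB97M-V/def2-TZVP//B3LYP-D3(BJ)/def2-SVP in the gas phase goes with the shorter C3-C9 distance at the transition state.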